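`C[C:9]([CH:2]=[CH2:8])=[CH2:3].C[N:7]=[O:6]>>C[C:9]1=[CH:2][CH2:8][N:7](C)[O:6][CH2:3]1`

`CC(=O)[C:9]([CH:2]=[CH2:8])=[CH2:3].C[N:7]=[O:6]>>CC(=O)[C:9]1=[CH:2][CH2:8][N:7](C)[O:6][CH2:3]1`

One class holds both reactions shown: taken from left to right as drawn, either one is a hetero-Diels-Alder reaction of a diene with a heterodienophile.

In both reactions the left-hand side holds two molecules: a diene with the carbon chain C3, C9, C2, C8, and the heterodienophile, in which N7 carries a methyl group and a double bond to O6. The right-hand side of each holds one molecule, a six-membered ring of C9, C2, C8, N7, O6 and C3. Two new bonds close this ring: C8-N7 forms at one terminus of the chain, and C3-O6 forms at the other. C9-C3 drops to a single bond, and C8-C2 drops to a single bond. C2-C9 rises to a double bond. N7-O6 drops to a single bond. No pair of atoms bonded on the left-hand side is unbonded on the right-hand side. The one group that is changed sits on C9: the methyl member carries a methyl group there, and the acetyl member carries an acetyl group, attached through its carbonyl carbon. On both sides of each reaction this group stands on C9, an atom in the changing bonds C9-C3 and C2-C9. C9 itself forms neither new bond; it stands next to C3, an atom of the new bond C3-O6.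

Either member's reaction energy is a difference between the separate, relaxed molecules of the two sides: right-hand side less left-hand side; lower means further towards the negative; at 1.0 kcal/mol or less apart, two reaction energies are too close to call; structures are not part of the comparison: reactants and products are those optimised at B3LYP-D3(BJ)/def2-SVP for both levels; what is compared throughout is the electronic reaction energy in the gas phase.

The methyl member's reaction energy at M06-2X/def2-TZVP amounts to -37.3 kcal/mol, the acetyl member's to -42.1 kcal/mol: a difference of 4.8 kcal/mol, and the acetyl member lies lower.

The methyl member has a reaction energy of -35.8 kcal/mol at ωB97M-V/def2-TZVP, the acetyl member one of -40.5 kcal/mol; the acetyl member's reaction energy is the lower of the two, by 4.7 kcal/mol.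

On paper, the acetyl member's reaction forwards and the methyl member's backwards add up to an exchange, whose energy is the acetyl member's reaction energy less the methyl member's.

The shifts from M06-2X/def2-TZVP to ωB97M-V/def2-TZVP are +1.5 kcal/mol (the methyl member) and +1.6 kcal/mol (the acetyl member); the difference was -4.8 kcal/mol and becomes -4.7 kcal/mol: a change of 0.1 kcal/mol.

The count for this class covers 527 pairs built from 530 reactions: by size, reaction energies shift by 0.7 kcal/mol in the median and differences change by 0.2 kcal/mol; eight in ten differences change by no more than 0.5 kcal/mol; of 373 pairs with a lower member at M06-2X/def2-TZVP, that member is still the lower at ωB97M-V/def2-TZVP in 354, the other one in none, and the call is too close in 19; this pair was itself counted.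

On a further pair from this class, the difference at M06-2X/def2-TZVP serves as the estimate at ωB97M-V/def2-TZVP, to within 0.5 kcal/mol eight times out of ten; of the 373 ranked pairs the ranking survives in 354; for a single reaction energy the median shift is 0.7 kcal/mol, two times the difference's 0.2 kcal/mol or more; what is measured is the change of level, not the error of either level.

Carried over unchanged, this pair's difference would be off by 0.1 kcal/mol, within the 0.5 kcal/mol allowed; the ranking is the same both times: the acetyl member lies lower at M06-2X/def2-TZVP and at ωB97M-V/def2-TZVP.

How often such an estimate holds was counted on some computed cases of the class; for further cases it may hold less often.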